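`O=[C:3]1[O:1][CH2:7][C@@:6]12CO2`

C3 carries a carbonyl oxygen and C6 carries an epoxide ring in the reaction as drawn: `O=[C:3]1[O:1][CH2:7][C@@:6]12CO2>>O=[C:3]=[C:6]1CO1.[O:1]=[CH2:7]`. The bonds that change in this step: a carbon-carbon bond breaks, a carbon-oxygen bond breaks, a carbon-carbon single bond becomes a double bond and a carbon-oxygen single bond becomes a double bond; the members of its class, steps that start from one molecule, drawn from two public data sets and recomputed here, share this pattern. Membership goes by the changing bonds and by which of them share an atom, not by what else the molecule bears; the largest member has 9 non-hydrogen atoms. The starting molecule `O=[C:3]1[O:1][CH2:7][C@@:6]12CO2` is a spiro compound of two small rings that share C6. One ring is a four-membered lactone, running from C3 through O1, C7 and C6 back to C3; the other is the three-membered epoxide. C3 is the carbonyl carbon of the lactone, and O1 is its ring oxygen, joined to C3 on one side and to the methylene carbon C7 on the other. C6 has no hydrogen: its four bonds go to C3, to C7, and to the oxygen and the methylene carbon of the epoxide. C7-C6 breaks and C3-O1 breaks, and these are opposite bonds of the lactone ring. At the saddle point the reacting atoms form a ring of four atoms. Two molecules stand on the right. C3-C6 rises to a double bond: `O=[C:3]=[C:6]1CO1` is a ketene whose end carbon C6 lies in the epoxide ring. O1-C7 rises to a double bond: `C=O` is formaldehyde. On geometries from B3LYP-D3(BJ)/def2-SVP throughout: electronic energies in the gas phase, with barriers from the minimum at the reactant end of the path. 62.8 kcal/mol at B3LYP/def2-SVP, 62.0 kcal/mol at B3LYP-D3(BJ)/def2-SVP: this step's barrier moves by -0.8 kcal/mol between the two. Among the 99 steps of its class computed alike the median move is -0.5 kcal/mol; between -0.8 kcal/mol and -0.2 kcal/mol lie eight of ten: this step lies at the lower edge of that span. Add the class's median to a barrier at B3LYP/def2-SVP: in eight of ten or more of these steps the sum lay within 0.3 kcal/mol of the barrier at B3LYP-D3(BJ)/def2-SVP; on a next step of the class allow for as much. This step's own barriers, 62.8 kcal/mol at B3LYP/def2-SVP and 62.0 kcal/mol at B3LYP-D3(BJ)/def2-SVP, differ by 0.8 kcal/mol; the class's median added gives a sum of 62.3 kcal/mol, 0.3 kcal/mol away: within the allowance. This step belongs to the 99 steps counted.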